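Let us read the groups off the board in `c1cc(C([C:1](CN(Cc2ccccc2)C)=[CH2:9])=O)cc2ccc(cc12)N(C)C.C[C:3](C)C>>CN(Cc1ccccc1)C[C:1](C(c1cc2ccc(N(C)C)cc2cc1)=O)[CH2:9][C:3](C)(C)C`. C1 carries a ketone, whose carbonyl carbon is bonded to a naphthalene ring bearing a dimethylamino group. C1 also carries a methylene group attached to a nitrogen with one methyl and one benzyl group. C9 is doubly bonded to C1 and carries two hydrogens. C3 is the radical centre of the tert-butyl radical, with three methyl groups on it.

The step is an attack of a carbon radical at the methylene end of an alkene that bears a carbonyl group.

C9-C3 forms, and C9-C1 drops to a single bond. The forecaster reasoned that the tert-butyl radical would be strongly nucleophilic and that the aryl ketone would activate the alkene. It expected attack at C9 to place the new unpaired electron on C1. There the carbonyl group and the naphthalene system should stabilize it, though the forecaster was probably mistaken about the naphthalene, which is only cross-conjugated with the radical centre. The forecaster thought the dimethylamino group would raise the barrier slightly by reducing the ketone's electron demand. It reasoned that the step would be clearly exothermic and the transition state early, with a long forming bond. The forecaster reasoned that the tightening of soft modes would add a free energy penalty to the electronic barrier.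

Now we draw the pictures side by side. In the reactant we have a C9-C1 distance of 1.33 Å at the path's start. The saddle point shows C9-C3 measuring 2.36 Å at the transition state and C9-C1 measuring 1.35 Å at the saddle point. The forecast of 2.36 Å for C9-C3 was right to the printed digit. The product has C9-C3 of length 1.55 Å at the path's end and C9-C1 measuring 1.49 Å at the path's product end.

How high is the climb? Turning to energies, gas-phase free energy (298 K, 1 atm, low modes after Grimme) is meant, counted from the two partners' complex. OrbMol v2 (a neural network potential) provided geometries and energies. For this step we have a barrier of 5.8 kcal/mol. The blind guess of 6.0 kcal/mol for the barrier ended up 0.2 kcal/mol too high. A single arrangement and conformer of the partners was followed, and a lower one may exist.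

Where does the step finish? The calculation finds a -22.2 kcal/mol reaction energy between the path's two minima. The potential imitates ωB97M-V/def2-TZVPD.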